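A: The problem as it is set. Take the step `[H]/N=[CH:6]/[C:3](=[O:7])[CH:8]=[C:5]=[NH:1]>>[H]/N=[CH:6]/[C:5](=[N:1]\[H])[CH:8]=[C:3]=[O:7]`. How high is the barrier, and how long are the breaking bond C6-C3 and the forming bond C5-C6 at the transition state? On the convention: unless something else is named, an energy here is an electronic energy at B3LYP-D3/TZVP in the gas phase, and a barrier is counted from the reactant as the data set optimised it on its own. Bond orders and charges are ours, at B3LYP-D3(BJ)/def2-SVP on the geometries of the RGD1 data set; the energies are that set's own, at B3LYP-D3/TZVP; the set assigned the saddle point to this reaction with a trained classifier, and it reports no path followed from it at a DFT level. The data set lists this step in the opposite direction: the side told here as the reactant is the one that it lists as the product, and the barrier told here is counted from the data set's own energies of the saddle point and of that side.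

B: Begin with the drawn structures. What is bonded to what?

A: In the reactant C6 is the carbon of an imine group and it sits on the carbonyl carbon C3. C3 carries O7 and is bonded to C8. C8 is doubly bonded to C5, and C5 is doubly bonded to N1. In the product C6 sits on C5. C3 is now doubly bonded both to C8 and to O7.

B: So which bonds must change?

A: C6-C3 breaks and C5-C6 forms. In the drawing C5-C8 drops to a single bond and C8-C3 rises to a double bond. The imine group changes its place from one terminus of the three-carbon unit C3, C8, C5 to the other terminus.

B: And the shape of the saddle point?

A: C6, C3, C8 and C5 make a ring of four atoms, with C6 bridging the two termini.

B: What would somebody guess from the structures alone?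

A: A forecaster who saw only the structures expected both bonds to C6 to be stretched to roughly like lengths. The forecaster reasoned that C5 has to bend before C6 can reach it, so that the forming bond should be the somewhat longer one. On the energy, the forecaster thought that the nitrogen next to the migrating carbon could spread out charge during the transfer. The forecaster argued that the oxygen and nitrogen on the termini would keep the ring polarised, and that this should soften the cost. It reasoned that the small ring and the lost conjugation would remain as costs.

B: Then the geometry. What does the calculation give?

A: The calculation gives a saddle point with C6-C3 at 1.87 Å and C5-C6 at 1.91 Å at the transition state. On the breaking bond: the forecast of 1.92 Å for C6-C3 is 0.05 Å longer than the calculated value and counts as a hit. On the forming bond: the forecast of 1.98 Å for C5-C6 is 0.07 Å longer than the calculated value and counts as a hit.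

B: Lengths are one measure. What about bond orders?

A: A word on definitions: bond orders are Wiberg bond orders in the IAO basis and charges are IAO charges, at B3LYP-D3(BJ)/def2-SVP on the data set's geometries. The calculation gives a C6-C3 bond order of 0.48 at the transition state and a C5-C6 bond order of 0.45. On the share of each change: C6-C3 has made 50% of its change in bond order, and C5-C6 has made 46% of its change in bond order. On its position: the transition state is central.

B: And the three-carbon unit beneath the bridge?

A: There the calculation gives a C5-C8 bond order of 1.31 at the transition state and a C8-C3 bond order of 1.34. The bonds to the heteroatoms come out with a C5-N1 bond order of 1.99 and a C3-O7 bond order of 1.87.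

B: The forecaster spoke of polarisation. Which charges sit in the ring?

A: The calculation puts C6 with a charge of -0.08 e, beside C5 with a charge of 0.28 e and C3 with a charge of 0.41 e.

B: Now the main question. How high is the climb?

A: The calculation gives a barrier of 51.2 kcal/mol in electronic energy at B3LYP-D3/TZVP in the gas phase (above the reactant as the data set optimised it on its own). On the barrier: the blind forecast of 32.0 kcal/mol for the barrier in electronic energy at B3LYP-D3/TZVP in the gas phase (above the reactant as the data set optimised it on its own) lies 19.2 kcal/mol under the calculated value.

B: How do the two sides compare in energy?

A: The calculation gives a reaction energy in electronic energy at B3LYP-D3/TZVP in the gas phase (between the molecules of the two sides, each as the data set optimised it on its own) that comes to -1.4 kcal/mol. For the way back it gives a 52.7 kcal/mol reverse barrier in electronic energy at B3LYP-D3/TZVP in the gas phase (above the product as the data set optimised it on its own).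

In short: a barrier of 51.2 kcal/mol in electronic energy at B3LYP-D3/TZVP in the gas phase (above the reactant as the data set optimised it on its own); C6-C3 at 1.87 Å and C5-C6 at 1.91 Å at the transition state.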